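Here is the problem as it is set. We take the step `N[C:9](=O)[NH:1][CH2:2][O:6]O>>[NH:1]=[CH2:2].N[C:9](=O)[O:6]O`, in which one reactant gives two products. What is the barrier above the reactant, and how long are C9-O6, N1-C9 and C2-O6 at the transition state? The answer is wanted in the following convention. The RGD1 data set gives the saddle point and the energies: electronic energies at B3LYP-D3/TZVP in the gas phase, each side as the set optimised it, each molecule on its own. Ours, on the set's geometries, are the bond orders (Wiberg, IAO basis) and the IAO charges, at B3LYP-D3(BJ)/def2-SVP. The set assigned the saddle point to this reaction with a trained classifier, and it reports no path followed from it at a DFT level.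

We begin with the drawing. In the reactant, N1 is bonded to the carbonyl carbon C9 and to the methylene carbon C2, and C2 carries the hydroperoxy oxygen O6. In the products, O6 is bonded to C9, and N1 and C2 are left as an imine. So C9-O6 forms, N1-C9 breaks, C2-O6 breaks, and C2-N1 rises to a double bond. The reacting atoms N1, C2, O6 and C9 form a ring of four atoms at the transition state.

What would one expect from the structures alone? The forecaster reasoned that a four-centre exchange has poor orbital overlap and that no hydrogen transfer is at hand to ease the charge flow. The forecaster thought that C9 could accept a lone pair of O6 and that the lone pair on N1 could push O6 off C2. It reasoned that O6 should be a weak nucleophile, since it is bonded to another oxygen, but it was mistaken to treat that as a rule: an adjacent oxygen can enhance nucleophilicity, as in peroxide anions (the α effect). For the geometry, the forecaster expected C2-O6 to be strongly stretched. The forecaster argued that N1-C9 should be lengthened to a smaller degree, since C9 could bind both N1 and O6 in a quasi-tetrahedral arrangement.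

Now the energies. For the climb the calculation gives a 64.0 kcal/mol barrier above the reactant. On that height: the blind forecast of 63.0 kcal/mol for the barrier was 1.0 kcal/mol too low, which counts as a hit. Across the whole step we have a reaction energy of 23.5 kcal/mol. The way back meets a 40.5 kcal/mol reverse barrier above the separate products.

Next, the ring itself. The optimised saddle point has 1.94 Å for C9-O6 and 1.54 Å for N1-C9 and 2.28 Å for C2-O6 at the transition state. For the amide bond, the forecast of 1.75 Å for N1-C9 was 0.21 Å too long. The forecast of 2.00 Å for C2-O6 was 0.28 Å too short. How far has each breaking bond come? C2-O6 stands at 74% of its change in bond order, and N1-C9 stands at 30% of its change in bond order.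

In short: a barrier of 64.0 kcal/mol above the reactant at B3LYP-D3/TZVP; C9-O6 at 1.94 Å and N1-C9 at 1.54 Å and C2-O6 at 2.28 Å at the transition state.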